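The structures of `O=[C:5]=[CH:1]Cl.C1CO[CH:7]=[CH:4]C1>>O=[C:5]1[C@@H:1](Cl)[C@@H:7]2OCCC[C@H:4]12` place a chlorine atom and a hydrogen on C1 of the ketene, next to the carbonyl carbon C5, and an ether oxygen on C7 of the alkene. The step drawn here, read from left to right, is a [2+2] cycloaddition of a ketene with an alkene to a cyclobutanone. The ketene `O=[C:5]=[CH:1]Cl` is a cumulated unit running from its oxygen through C5 to C1. C5 carries a double bond to oxygen and a double bond to C1, and it bears no hydrogen. The alkene `C1CO[CH:7]=[CH:4]C1` is a six-membered ring of five carbon atoms and one oxygen. Its double bond joins C7 and C4, and each of these two atoms bears one hydrogen. C7 is bonded directly to the ring oxygen, and from that oxygen a chain of three methylene groups runs to C4. The reacting atoms are therefore C1 and C5 of the ketene and C7 and C4 of the alkene. Two carbon-carbon bonds form between the molecules. C1-C7 joins the chlorine-bearing carbon to the oxygen-bearing ring carbon, and C5-C4 joins the carbonyl carbon to the ring carbon that bears a methylene group. C1-C5 drops to a single bond, and C4-C7 drops to a single bond. The product `O=[C:5]1[C@@H:1](Cl)[C@@H:7]2OCCC[C@H:4]12` contains a new four-membered ring of C1, C5, C4 and C7, which shares C4 and C7 with the six-membered ring. In this ring C5 is a ketone carbon, C1 bears chlorine and hydrogen, C7 bears the ring oxygen and hydrogen, and C4 bears a methylene group and hydrogen. The drawing specifies the configuration at C1, C7 and C4. Counted from the separated molecules: electronic energies, gas phase, geometries from B3LYP-D3(BJ)/def2-SVP throughout. 8.1 kcal/mol at B3LYP-D3(BJ)/def2-SVP, 14.5 kcal/mol at ωB97M-V/def2-TZVP: this step's barrier moves by +6.4 kcal/mol between the two. Its class, 86 steps computed alike, has a median of +5.5 kcal/mol for that change, with eight of ten from +4.8 kcal/mol to +6.7 kcal/mol: this step lies inside that span. For a next step of this class computed alike: add the class's median to the barrier at B3LYP-D3(BJ)/def2-SVP and allow for 1.2 kcal/mol: so near the sum came to the barrier at ωB97M-V/def2-TZVP in eight of ten or more of these steps. For this step too the sum came within the allowance: 13.6 kcal/mol, 0.9 kcal/mol from its barrier at ωB97M-V/def2-TZVP.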